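`c1ccc([N-:3][N+:9]#[CH:5])cc1.FC(F)C[C:6]#[CH:7]`

Ring first, notes for later: at the saddle point the reacting atoms N3, N9, C5, C7 and C6 form a ring of five atoms, in the step `c1ccc([N-:3][N+:9]#[CH:5])cc1.FC(F)C[C:6]#[CH:7]>>FC(F)C[c:6]1[n:3](-c2ccccc2)[n:9][cH:5][cH:7]1`. The step drawn here, read from left to right, is a 1,3-dipolar cycloaddition of a nitrile imine to an alkyne.

Reading the left side: `[CH:5]#[N+:9][N-:3]c1ccccc1` has a phenyl ring on N3, and N3 carries the negative formal charge. N9 carries the positive one and is triple-bonded to C5, a carbon with one hydrogen. In `[CH:7]#[C:6]CC(F)F` the drawn triple bond is C7-C6. C7 carries a hydrogen, and C6 carries a methylene linked to a carbon with two fluorines. Two bonds form, C5-C7 and N3-C6. On the right, `FC(F)C[c:6]1[cH:7][cH:5][n:9][n:3]1-c1ccccc1` has a five-membered ring holding N3, N9, C5, C7 and C6, with the phenyl ring on N3 and the fluorinated chain on C6.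

The saddle point and the minima on both sides were optimised at B3LYP-D3(BJ)/def2-SVP, and every other level here is a single point on those geometries. What's open: how high is the barrier at each level, what is the reaction energy, and how far does each level stand from the geometry's own? The setting, unless another is named: electronic energy, B3LYP-D3(BJ)/def2-SVP, the gas phase, with a barrier measured from the separated molecules.

Start with the geometry's own level, where the saddle point has a barrier that comes to 3.5 kcal/mol above the separated molecules, in electronic energy at B3LYP-D3(BJ)/def2-SVP in the gas phase. The step as a whole has a reaction energy that comes to -108.7 kcal/mol between the separate, relaxed molecules of the two sides, in electronic energy at B3LYP-D3(BJ)/def2-SVP in the gas phase.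

Now a change of basis set only, to B3LYP-D3(BJ)/6-31G(d). Going from B3LYP-D3(BJ)/def2-SVP to B3LYP-D3(BJ)/6-31G(d)//B3LYP-D3(BJ)/def2-SVP, in electronic energy in the gas phase, lowers the barrier, counted from the separated molecules, by 1.7 kcal/mol. The step on this single point has a reaction energy that comes to -110.6 kcal/mol between the separate, relaxed molecules of the two sides, in electronic energy at B3LYP-D3(BJ)/6-31G(d)//B3LYP-D3(BJ)/def2-SVP in the gas phase. The saddle point itself has a barrier that comes to 1.8 kcal/mol above the separated molecules, in electronic energy at B3LYP-D3(BJ)/6-31G(d)//B3LYP-D3(BJ)/def2-SVP in the gas phase. A second count for the same saddle point starts at the complex: a barrier that comes to 8.4 kcal/mol above the complex of the two partners, in electronic energy at B3LYP-D3(BJ)/6-31G(d)//B3LYP-D3(BJ)/def2-SVP in the gas phase. One caution: in a basis of this size each partner borrows the other's basis functions once the two are close, which lowers the complex and the transition state by a few kcal/mol against the separated molecules (basis-set superposition).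

Next on my list is a different functional with a different basis set, PBE0-D3(BJ)/def2-TZVP. What does the same saddle point give there? It has a barrier that comes to 4.9 kcal/mol above the separated molecules, in electronic energy at PBE0-D3(BJ)/def2-TZVP//B3LYP-D3(BJ)/def2-SVP in the gas phase, and the step has a reaction energy that comes to -111.7 kcal/mol between the separate, relaxed molecules of the two sides, in electronic energy at PBE0-D3(BJ)/def2-TZVP//B3LYP-D3(BJ)/def2-SVP in the gas phase. Going from B3LYP-D3(BJ)/def2-SVP to PBE0-D3(BJ)/def2-TZVP//B3LYP-D3(BJ)/def2-SVP, in electronic energy in the gas phase, raises the barrier, counted from the separated molecules, by 1.4 kcal/mol.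

Last comes one more single point on the same geometries. The saddle point has a barrier that comes to 6.3 kcal/mol above the separated molecules, in electronic energy at ωB97X-D/def2-SVP//B3LYP-D3(BJ)/def2-SVP in the gas phase, and the step has a reaction energy that comes to -117.9 kcal/mol between the separate, relaxed molecules of the two sides, in electronic energy at ωB97X-D/def2-SVP//B3LYP-D3(BJ)/def2-SVP in the gas phase. Going from B3LYP-D3(BJ)/def2-SVP to ωB97X-D/def2-SVP//B3LYP-D3(BJ)/def2-SVP, in electronic energy in the gas phase, raises the barrier, counted from the separated molecules, by 2.8 kcal/mol.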